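The forecaster could see the structures of the two molecules and which bonds change, and it had no number from the calculation. It could read which atoms join and which groups sit where. It could not see how far apart those atoms stand at the transition state, or how high the barrier is.

The step as drawn is `O=c1o[cH:6][cH:7][cH:1][c:4]1C(F)(F)F.CS[C:8]#[CH:9]>>CS[C:8]1=[CH:9][C@H:6]2OC(=O)[C@:4]1(C(F)(F)F)[CH:1]=[CH:7]2`. Two bonds form, C4-C8 and C6-C9. The product holds a new six-membered carbon ring, bridged by the ester group. The step drawn here, read from left to right, is a Diels-Alder reaction of a 2-pyrone with an alkyne. Partner A is `O=c1o[cH:6][cH:7][cH:1][c:4]1C(F)(F)F`, which bears C1, C4, C6 and C7, and partner B is `[CH:9]#[C:8]SC`, which bears C8 and C9. The trifluoromethyl group stands on C4, next to the ring carbonyl, and C6 is bonded to the ring oxygen. The methylthio group stands on C8, while C9 carries a hydrogen.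

What should the two new bonds look like at the saddle point? The forecaster reasoned that the trifluoromethyl group makes partner A an electron-poor diene. It expected the methylthio group to make partner B electron rich. The forecaster argued that C9 should lead the attack on C6, the most electrophilic end of the diene. The forecaster judged that the pairing of C4 with C8 would be delayed by poorer orbital matching and by the groups on both carbons. C6-C9 should therefore be clearly the shorter of the two at the transition state, with C4-C8 still long.

How high should the barrier be? The forecaster expected donor and acceptor groups on matched positions to help, and it expected the price of disrupting the delocalization in the pyrone to work against them. It also reasoned that the group at C4 would add to that price.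

Where should the saddle point lie on the path? The forecaster concluded that it would be central, given appreciable bonding at C6-C9 and a strongly exothermic ring formation.

How long are the forming bonds in the calculation? The optimised structure has a C4-C8 distance of 3.01 Å at the transition state. The forecast of 2.50 Å for C4-C8 is 0.51 Å shorter than the calculated value. The other new bond comes in with a C6-C9 distance of 1.88 Å, and the forecast of 2.15 Å for C6-C9 is 0.27 Å longer than the calculated value. For scale, the calculation has a C4-C8 distance of 1.55 Å at the product end of the path and a C6-C9 distance of 1.52 Å.

How far has the bonding come at the saddle point? Here by bond order is meant the Wiberg bond order in the IAO basis, by charge the IAO charge, at B3LYP-D3(BJ)/def2-SVP. The two new bonds appear as C4-C8 with a bond order of 0.12 at the transition state and C6-C9 with a bond order of 0.54. In the ring of partner A the calculation has C1-C7 with a bond order of 1.46, C4-C1 with a bond order of 1.40 and C7-C6 with a bond order of 1.24. Partner B has C8-C9 with a bond order of 2.29. C4-C8 has covered 13% of the way to its product bond order, and C6-C9 has covered 55% of the way to its product bond order. The two forming bonds have made 34% of their change in bond order on average. The blind forecast that the transition state would be central does not hold: the saddle point is early. Along the path the bonds change in one stage, and along the path C6-C9 changes before C4-C8.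

Which pair of frontier orbitals meets across the narrower gap? The calculation places the HOMO of partner B at -6.2 eV at B3LYP-D3(BJ)/def2-SVP and the LUMO of partner A at -2.5 eV at B3LYP-D3(BJ)/def2-SVP. The gap from the HOMO of partner B to the LUMO of partner A at B3LYP-D3(BJ)/def2-SVP, 3.7 eV, is smaller than the gap from the HOMO of partner A to the LUMO of partner B at B3LYP-D3(BJ)/def2-SVP, 7.1 eV.

Does charge pass between the partners? Partner B has given up 0.24 e of charge at the transition state, and partner A has taken up 0.24 e of charge at the transition state. The atom C4 shows a charge of -0.14 e on C4 at the reactant end of the path and then a charge of -0.19 e on C4 at the transition state. Across the forming ring, C9 shows a charge of -0.24 e on C9 at the reactant end of the path and then a charge of -0.19 e on C9 at the transition state.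

What does it cost to bend the partners into this shape? For the energies of the step, barriers are counted from the complex of the two partners; unless something else is named they are given in electronic energy, in the gas phase, at ωB97M-V/def2-TZVP//B3LYP-D3(BJ)/def2-SVP. The electronic distortion energy of partner A at B3LYP-D3(BJ)/def2-SVP in the gas phase, 21.9 kcal/mol, is larger than that of partner B, 11.2 kcal/mol. Set beside this comes an electronic interaction energy of -18.5 kcal/mol between the two distorted partners at the transition state at B3LYP-D3(BJ)/def2-SVP in the gas phase.

How high is the step, then? Over the whole step, the calculation has a reaction energy of -30.4 kcal/mol in electronic energy between the minima at the two ends of the path at ωB97M-V/def2-TZVP//B3LYP-D3(BJ)/def2-SVP in the gas phase. A first figure for the climb is a barrier in electronic energy above the separated molecules at B3LYP-D3(BJ)/def2-SVP in the gas phase that comes to 14.7 kcal/mol. The height of the step itself stands in the calculation as a barrier in electronic energy above the complex of the two partners at ωB97M-V/def2-TZVP//B3LYP-D3(BJ)/def2-SVP in the gas phase that comes to 30.1 kcal/mol. The blind forecast of 22.0 kcal/mol for the barrier in electronic energy above the complex of the two partners at ωB97M-V/def2-TZVP//B3LYP-D3(BJ)/def2-SVP in the gas phase lies 8.1 kcal/mol under the calculated value.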